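`COC[CH2:1][S:7][S@:2](C)=[O:4]`

Student: If I change the level of theory, how far does the barrier of this one step differ?

Tutor: Let us begin with the drawing. C1 carries the methoxymethyl group and two hydrogens, one of them H1. Its other neighbour is the sulfur S7, which is joined to a second sulfur, S2. S2 bears a methyl group and the doubly bonded oxygen O4. So H1 sits on one end of the chain of reacting atoms, and the oxygen that receives it sits on the other.

Here is the reaction: `COC[CH2:1][S:7][S@:2](C)=[O:4]>>COC[CH:1]=[S:7].C[S:2][OH:4]`. Reading across, H1-O4 forms, H1-C1 breaks and S7-S2 breaks. C1-S7 rises to a double bond, and S2-O4 drops to a single bond. The step drawn here, read from left to right, is a syn elimination of a thiosulfinate over five centres, giving a thiocarbonyl compound and a sulfenic acid. At the saddle point the reacting atoms form a ring of five atoms.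

The saddle point and the minima on both sides were optimised at B3LYP-D3(BJ)/def2-SVP, and every other level is a single point on those geometries. That leaves two questions. What barrier does each level give? And how far does each single point lie from the geometry's own level?

The setting, unless another is named: electronic energy, B3LYP-D3(BJ)/def2-SVP, the gas phase, with a barrier measured from the reactant at its lowest located minimum.

For the geometry's own level, the calculation gives a barrier of 19.8 kcal/mol in electronic energy above the reactant at its lowest located minimum at B3LYP-D3(BJ)/def2-SVP in the gas phase. The first single point returns a barrier of 22.2 kcal/mol in electronic energy above the reactant at its lowest located minimum at B3LYP/6-31G(d)//B3LYP-D3(BJ)/def2-SVP in the gas phase. The second has the functional name of the geometry's own level with another basis set, and it gives a barrier of 25.8 kcal/mol in electronic energy above the reactant at its lowest located minimum at B3LYP-D3(BJ)/def2-TZVP//B3LYP-D3(BJ)/def2-SVP in the gas phase. The third has the basis set of the second with a different functional, and there the saddle point stands at a barrier of 29.1 kcal/mol in electronic energy above the reactant at its lowest located minimum at ωB97M-V/def2-TZVP//B3LYP-D3(BJ)/def2-SVP in the gas phase.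

Now compare the two sides of the reaction, as separate molecules. The geometry's own level has a reaction energy of 21.8 kcal/mol in electronic energy between the separate, relaxed molecules of the two sides at B3LYP-D3(BJ)/def2-SVP in the gas phase. In the same order, the first single point has a reaction energy of 15.4 kcal/mol in electronic energy between the separate, relaxed molecules of the two sides at B3LYP/6-31G(d)//B3LYP-D3(BJ)/def2-SVP in the gas phase. The second has a reaction energy of 26.8 kcal/mol in electronic energy between the separate, relaxed molecules of the two sides at B3LYP-D3(BJ)/def2-TZVP//B3LYP-D3(BJ)/def2-SVP in the gas phase. The third has a reaction energy of 24.1 kcal/mol in electronic energy between the separate, relaxed molecules of the two sides at ωB97M-V/def2-TZVP//B3LYP-D3(BJ)/def2-SVP in the gas phase.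

That brings us to your question, with each barrier set against the geometry's own level and the single points in the same order. From B3LYP-D3(BJ)/def2-SVP to B3LYP/6-31G(d)//B3LYP-D3(BJ)/def2-SVP the barrier, counted from the reactant at its lowest located minimum, rises by 2.4 kcal/mol; both barriers are in electronic energy in the gas phase. For the second single point, from B3LYP-D3(BJ)/def2-SVP to B3LYP-D3(BJ)/def2-TZVP//B3LYP-D3(BJ)/def2-SVP the barrier, counted from the reactant at its lowest located minimum, rises by 6.0 kcal/mol; both barriers are in electronic energy in the gas phase. And for the third, from B3LYP-D3(BJ)/def2-SVP to ωB97M-V/def2-TZVP//B3LYP-D3(BJ)/def2-SVP the barrier, counted from the reactant at its lowest located minimum, rises by 9.3 kcal/mol; both barriers are in electronic energy in the gas phase.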